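How far does the barrier of this step depend on the kind of calculation, and what should I allow for on the next step like it?

Start with the drawing, where a methyl group sits on the imine carbon of one molecule and an isopropyl group on the imine carbon of the other: `[H]/N=[CH:6]\[CH3:2].[H]/[N:9]=[CH:1]/C(C)C>>N=[C:6]=[CH2:2].CC(C)[CH2:1][NH2:9]`. The steps of one class all share one pattern of changing bonds between the same elements; in this step a carbon-hydrogen bond forms, a hydrogen-nitrogen bond forms, two carbon-hydrogen bonds break, a carbon-carbon single bond becomes a double bond and a carbon-nitrogen double bond becomes a single bond; the members are steps that start from two molecules, taken from a public data set and computed anew. In the steps of one class the same bonds change and the same ones share an atom; the members have at most 9 non-hydrogen atoms.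

The first molecule, `[H]/N=[CH:6]\[CH3:2]`, is ethanimine: C6 carries a hydrogen, H6, and the methyl carbon C2, one of whose hydrogens is H2. The second, `[H]/[N:9]=[CH:1]/C(C)C`, is also an imine, with C1 double-bonded to N9, one hydrogen on each of them, and the isopropyl group on C1. H6 passes from C6 to C1: C6-H6 breaks and C1-H6 forms. H2 passes from C2 to N9: C2-H2 breaks and N9-H2 forms. C2-C6 rises to a double bond and C1-N9 drops to a single bond. At the saddle point C1, N9, H2, C2, C6 and H6 make a ring of six atoms. New on one side is the ketenimine `[CH2:2]=[C:6]=N`, with a methylene end at C2 and no hydrogen left on C6; new on the other is the amine `CC(C)[CH2:1][NH2:9]`, whose C1 bears two hydrogens and whose N9 bears two.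

The geometries come from B3LYP-D3(BJ)/def2-SVP; the barriers, electronic energies in the gas phase, count from the separated molecules. From B3LYP-D3(BJ)/def2-SVP to ωB97M-V/def2-TZVP this step's barrier goes from 49.4 kcal/mol to 59.1 kcal/mol: by +9.7 kcal/mol. Over 54 steps of the class, computed alike, that change has a median of +9.5 kcal/mol; its middle eight tenths run from +8.4 kcal/mol to +11.5 kcal/mol: this step lies inside that span. The barrier at ωB97M-V/def2-TZVP of a next step computed alike is estimated by its barrier at B3LYP-D3(BJ)/def2-SVP with the class's median added, give or take 2.0 kcal/mol: of the steps counted, eight of ten or more bear that out. If nothing is added, this step's barrier at B3LYP-D3(BJ)/def2-SVP is 9.7 kcal/mol off the one at ωB97M-V/def2-TZVP; adding the median gives 58.9 kcal/mol and leaves 0.2 kcal/mol: within the allowance. This step is itself among the 54 steps counted.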